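You are looking for the bonds that have to be made and broken, and the drawing is where you start: `COC(=O)[c:5]1[cH:4][cH:1]oc(=O)[cH:2]1.OC[C:9]#[CH:6]>>COC(=O)[C:5]1=[CH:4][C@@H:1]2OC(=O)[C@H:2]1[CH:6]=[C:9]2CO`. As drawn, from left to right, this step is a Diels-Alder reaction of a 2-pyrone with an alkyne. Which bonds are new? Two form, C2-C6 and C1-C9, and the drawing shows no bond that breaks. What does the pyrone `COC(=O)[c:5]1[cH:4][cH:1]oc(=O)[cH:2]1` bring to them? It is a six-membered ring with one ring oxygen and a lactone carbonyl, and a methyl ester sits on C5. C1 is bonded to the ring oxygen and bears one hydrogen. C2 is bonded to the lactone carbonyl carbon and to C5, and it also bears one hydrogen. And the alkyne `[CH:6]#[C:9]CO`? C6 is its terminal carbon, with one hydrogen, and C9 carries a hydroxymethyl group. What happens to the bonds already there? Write the pyrone with localised double bonds and you have them at C2-C5 and C4-C1; each drops to a single bond. C5-C4 rises to a double bond, with the ester on its C5 end. The triple bond C6-C9 becomes a double bond. What do you get? The product `COC(=O)[C:5]1=[CH:4][C@@H:1]2OC(=O)[C@H:2]1[CH:6]=[C:9]2CO` is bicyclic: C1, C4, C5, C2, C6 and C9 make up a new six-membered carbon ring, and the ring oxygen and the lactone carbonyl carbon form a bridge from C1 to C2. Barriers are told in electronic energy, at B3LYP-D3(BJ)/def2-SVP; nothing was optimised in a solvent model: the gas-phase geometries are kept, and the energy in such a model is computed on them as they are; as its zero a barrier has the separated molecules. This step's barrier is 14.1 kcal/mol in the gas phase and 14.7 kcal/mol in a conductor-like polarizable continuum model of toluene: the change of medium shifts the barrier by +0.6 kcal/mol. With 389 steps of this class counted, a median shift of +0.7 kcal/mol is found, and a span of +0.3 kcal/mol to +1.2 kcal/mol for eight of ten; this step is one of the counted; it lies within that span. If a further step of this class is in question, to get the barrier in the conductor-like model of toluene, add 0.7 kcal/mol to the one in the gas phase; the margin on that is 0.5 kcal/mol, the farthest that the span runs from its median; what the margin covers is the shift's spread among the counted steps, not a model's error; at 0.5 kcal/mol the margin is over half of the median's 0.7 kcal/mol: the rule says which way the barrier shifts rather than how far. Taking this step as the case, 14.1 kcal/mol plus 0.7 kcal/mol is 14.8 kcal/mol, beside 14.7 kcal/mol computed in the conductor-like model of toluene; the gap, 0.1 kcal/mol, lies inside the margin; had nothing been added, 0.6 kcal/mol would lie between the two.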